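`CC[CH:7]=[N+:5]=[N-:4].CS[CH:3]=[CH2:2]`

Let us draw the ring on the board before anything else. The reacting atoms close a ring of five: C7, N5 and N4 from one partner, C2 and C3 from the other. The three-atom partner is `CC[CH:7]=[N+:5]=[N-:4]`, with an ethyl group on C7, a formal positive charge on N5 and a formal negative charge on the terminal N4. The two-atom partner is `CS[CH:3]=[CH2:2]`, where C3 carries the methylthio group and C2 is the methylene end. The product we are heading for is `CC[C@@H:7]1[N:5]=[N:4][CH2:2][C@H:3]1SC`.

Now we read off what has to happen. Two bonds form. C7-C3 forms, and it joins the carbon bearing the ethyl group to the carbon bearing the sulfur. N4-C2 forms, and it ties the terminal nitrogen to the methylene end. Inside each partner, C7-N5 drops to a single bond, and C3-C2 drops to a single bond as well. The formal charges on the two nitrogens are gone in the product, which keeps a double bond between them.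

That leaves us with questions the drawing alone does not answer. How high is the climb? Where on the path does the transition state lie? Does the path run in a single stage? And how far has each of the two new bonds come at the points we look at?

We need two conventions before we walk the path. For the bookkeeping of the bonds, by bond order is meant the Wiberg bond order in the IAO basis, by charge the IAO charge. For the energies, energies are given in electronic energy at B3LYP-D3(BJ)/def2-SVP in the gas phase, unless something else is named, and a barrier is counted from the complex of the two partners.

We start from the reactant end and look at the two gaps across the ring, from C7 to C3 and from N4 to C2. In the calculation, 26% into the stretch of the path in which the bonds change, the electronic energy at B3LYP-D3(BJ)/def2-SVP in the gas phase stands at 16.6 kcal/mol above the complex of the two partners; C7-C3 is 2.39 Å long (bond order 0.19), N4-C2 is 2.42 Å long (0.16).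

The next thing to ask is where the top stands. Here the transition state comes at 40% of the stretch of the path in which the bonds change, and judged by how far the bond changes have come, the transition state is early. The height of that top comes out as a barrier of 19.1 kcal/mol in electronic energy above the complex of the two partners at B3LYP-D3(BJ)/def2-SVP in the gas phase. On the same geometries, the second method we have on the board yields a barrier of 20.7 kcal/mol in electronic energy above the complex of the two partners at ωB97M-V/def2-TZVP//B3LYP-D3(BJ)/def2-SVP in the gas phase.

What about the two new bonds, each taken for itself? For the carbon-carbon bond, C7-C3 is half changed at 48% of the stretch of the path in which the bonds change. For the nitrogen-carbon bond, N4-C2 is half changed at 53% of that stretch. As for the shape of the whole route, the path has a single stage.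

Finally we go to the product end and look once again at the same two distances across the ring and at the energy that belongs to them. Computed there, 96% into the stretch of the path in which the bonds change, the electronic energy at B3LYP-D3(BJ)/def2-SVP in the gas phase stands at 17.4 kcal/mol below the complex of the two partners; C7-C3 is 1.62 Å long (bond order 0.94), N4-C2 is 1.68 Å long (0.89).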